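The methoxymethyl member: `COC[C:7](=[O:8])[N:5](C)[SiH:6](C)C>>COC/[C:7]([O:8][SiH:6](C)C)=[N:5]\C`. The difluoromethyl member: `C[N:5]([C:7](C(F)F)=[O:8])[SiH:6](C)C>>C/[N:5]=[C:7](\C(F)F)[O:8][SiH:6](C)C`. One class holds both reactions shown: taken from left to right as drawn, either one is a 1,3-shift of a silyl group from nitrogen to oxygen.

Same in both members: the four labelled atoms that carry the change, N5, Si6, C7 and O8. The left-hand side of each reaction is one molecule, an amide. Its nitrogen N5 bears a methyl group, the dimethylsilyl group through Si6, and the carbonyl carbon C7, and C7 is doubly bonded to O8. The right-hand side is again one molecule, an isomer of the left-hand one, with the dimethylsilyl group on O8 and N5 bonded to C7 and its methyl group.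

Si6-O8 forms. Si6-N5 breaks. N5-C7 rises to a double bond. C7-O8 drops to a single bond.

The one group that differs sits on C7, an atom whose bonds change, and it stays there on both sides. In the methoxymethyl member it is a methylene carbon bearing a methoxy oxygen. In the difluoromethyl member it is a carbon bearing two fluorines and a hydrogen. The methoxy oxygen and the fluorines each stand two bonds from C7.

One definition serves both members: right-hand side less left-hand side, taken between the reactant and the product, each at its lowest located minimum; the same structures, those optimised in the gas phase, are used in both media; the four reaction energies are electronic energies, computed at B3LYP-D3(BJ)/def2-SVP; lower means more negative or less positive, and a lower member is named only where the two differ by more than 1.0 kcal/mol. In the gas phase the reaction energy of the methoxymethyl member is 5.8 kcal/mol and that of the difluoromethyl member 4.5 kcal/mol; the difference comes to 1.3 kcal/mol, and the lower value belongs to the difluoromethyl member. In a conductor-like polarizable continuum model of acetonitrile, 8.0 kcal/mol is computed as the reaction energy of the methoxymethyl member, 6.8 kcal/mol as that of the difluoromethyl member: a difference of 1.2 kcal/mol, and the difluoromethyl member lies lower. The difference, the difluoromethyl member's reaction energy less the methoxymethyl member's, is what a formal exchange would cost or give: the difluoromethyl member's reaction forwards together with the methoxymethyl member's backwards. From the gas phase to the conductor-like model of acetonitrile, +2.2 kcal/mol is the shift of the methoxymethyl member's reaction energy and +2.3 kcal/mol that of the difluoromethyl member's: the difference goes from -1.3 kcal/mol to -1.2 kcal/mol, a change of 0.1 kcal/mol. For 216 pairs from 160 reactions of the class, this change of medium shifts a reaction energy by 2.0 kcal/mol and the difference within a pair by 0.4 kcal/mol, median sizes; in eight pairs out of ten the difference changes by at most 0.6 kcal/mol; ranking is possible in the gas phase for 95 pairs: in the conductor-like model of acetonitrile the ranking comes out the same in 68, opposite in none, too close to call in 27; this pair was itself counted. Looking ahead to the next pair of this class, take the difference as it stands in the gas phase and use that value in the conductor-like model of acetonitrile: eight pairs out of ten stay within 0.6 kcal/mol; of the 95 ranked pairs the ranking survives in 68; one reaction energy alone shifts by 2.0 kcal/mol in the median, at least double the 0.4 kcal/mol of a difference; whether the continuum model is right in itself, these counts do not say. In this pair the difference changes by 0.1 kcal/mol, within the rule's 0.6 kcal/mol; in the gas phase as in the conductor-like model of acetonitrile, the lower reaction energy belongs to the difluoromethyl member.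

How often such an estimate holds was counted on some computed cases of the class; for further cases it may hold less often.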